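`CCC(=O)/[C:7](C)=[S+:2]/[O-:9].C[C:6]#[C:8]Br`

The ring in which the bonds change has five atoms at the saddle point, C7, S2, O9, C8 and C6, and the reaction that builds it is `CCC(=O)/[C:7](C)=[S+:2]/[O-:9].C[C:6]#[C:8]Br>>CCC(=O)[C@:7]1(C)[S:2][O:9][C:8](Br)=[C:6]1C`. Reading it as a synthetic chemist, I start on the left. C7 carries a methyl group and a carbonyl group with an ethyl group on it. C7 is double-bonded to S2, which has a positive charge and holds O9, which has a negative charge. The partner is a short alkyne with a methyl group on C6 and a bromine on C8. Two bonds form, C7-C6 and O9-C8. C7-S2 drops to a single bond, and C6-C8, drawn triple on the left, is drawn double on the right. The product is a five-membered ring of sulfur, oxygen and three carbons. As drawn, from left to right, this step is a 1,3-dipolar cycloaddition of a sulfine (a thiocarbonyl oxide) to an alkyne. This sulfine has two forms, and this step starts from the one with the larger group on carbon across from the oxygen; its barrier and reaction energy count from that form alone. At the saddle point, the carbonyl group on C7 is s-trans to the reacting C7-S2 double bond.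

Anyone planning this step wants to know what it costs, and a barrier always belongs to some level. The saddle point and the minima on both sides were optimised at B3LYP-D3(BJ)/def2-SVP in the gas phase. The two other levels, B3LYP/def2-SVP and M06-2X/def2-TZVP, are single points on those structures. How high is the barrier at each level? How far does each level shift it? And what does each level give for the reaction energy? Here the level is B3LYP-D3(BJ)/def2-SVP in the gas phase, energies are told in electronic energy and a barrier is measured from the separated molecules, save where something else is named.

The shifts come ahead of the barriers. Begin with the level that keeps the basis set of the geometry's own level. In electronic energy in the gas phase, the change from B3LYP-D3(BJ)/def2-SVP to B3LYP/def2-SVP//B3LYP-D3(BJ)/def2-SVP raises the barrier, counted from the separated molecules, by 10.6 kcal/mol. The remaining level has a different functional and a different basis set. In electronic energy in the gas phase, the change from B3LYP-D3(BJ)/def2-SVP to M06-2X/def2-TZVP//B3LYP-D3(BJ)/def2-SVP raises the barrier, counted from the separated molecules, by 11.1 kcal/mol.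

Now the barriers themselves, in that order. The calculation starts from a barrier of 16.2 kcal/mol in electronic energy above the separated molecules at B3LYP-D3(BJ)/def2-SVP in the gas phase. Next comes a barrier of 26.8 kcal/mol in electronic energy above the separated molecules at B3LYP/def2-SVP//B3LYP-D3(BJ)/def2-SVP in the gas phase. Then comes a barrier of 27.3 kcal/mol in electronic energy above the separated molecules at M06-2X/def2-TZVP//B3LYP-D3(BJ)/def2-SVP in the gas phase.

What about the whole step, from the two starting molecules to the product? The geometry's own level gives a -61.4 kcal/mol reaction energy in electronic energy between the separate, relaxed molecules of the two sides at B3LYP-D3(BJ)/def2-SVP in the gas phase. The level with the same basis set gives a -51.0 kcal/mol reaction energy in electronic energy between the separate, relaxed molecules of the two sides at B3LYP/def2-SVP//B3LYP-D3(BJ)/def2-SVP in the gas phase. The remaining level gives a -50.5 kcal/mol reaction energy in electronic energy between the separate, relaxed molecules of the two sides at M06-2X/def2-TZVP//B3LYP-D3(BJ)/def2-SVP in the gas phase.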